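`CC(C)O[C:5](=[O:7])[CH:8]=[C:3]=[O:4].FC(F)(F)[CH:10]=[O:9]>>CC(C)O[C:5]1=[CH:8][C:3](=[O:4])[O:9][C@@H:10](C(F)(F)F)[O:7]1`

`CC(C)O[C:5](=[O:7])[CH:8]=[C:3]=[O:4].CC[CH:10]=[O:9]>>CC[C@@H:10]1[O:7][C:5](OC(C)C)=[CH:8][C:3](=[O:4])[O:9]1`

The pair shown is made of two reactions of a single class: from left to right as drawn, a [4+2] cycloaddition of an alpha-oxoketene with a carbonyl compound to a 1,3-dioxin-4-one each time.

One group separates the two structures: the trifluoromethyl member carries a trifluoromethyl group on C10 where the ethyl member carries an ethyl group. On the left-hand side of each reaction stand two separate molecules. One of them is the same in both members: an isopropyl ester whose carbonyl carbon C5, with its oxygen O7, is joined to C8, and C8 runs on through C3 to O4 as a ketene. The other is an aldehyde, with C10 doubly bonded to O9: trifluoroacetaldehyde in the trifluoromethyl member, propanal in the ethyl member. On the right-hand side of each reaction stands one molecule, a ring of six atoms: O7, C5, C8, C3, O9 and C10. Two new bonds close that ring, O7-C10 and C3-O9. No bond is lost outright. Three double bonds of the left-hand side drop to single bonds: O7-C5, C8-C3 and C10-O9. C5-C8 rises to a double bond. The changed group stands directly on C10, an atom whose bonds change, on both sides: on the aldehyde carbon at the left, and on the ring carbon between O7 and O9 at the right.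

A reaction energy is, for both members, the difference between the separate, relaxed molecules of the two sides, left-hand side subtracted from right-hand side; only the level changes; the reaction energies stay electronic and in the gas phase; at neither level is a structure relaxed again: reactants and products stand as optimised at B3LYP-D3(BJ)/def2-SVP; a difference of 1.0 kcal/mol or less is too close to call; above that, the lower reaction energy is the more negative or less positive one.

Taken at B3LYP/def2-SVP, the reaction energy is -17.7 kcal/mol in the trifluoromethyl member's case and -15.4 kcal/mol in the ethyl member's: the trifluoromethyl member is lower in reaction energy by 2.3 kcal/mol.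

At B3LYP-D3(BJ)/def2-SVP, -23.9 kcal/mol is computed as the reaction energy of the trifluoromethyl member, -21.1 kcal/mol as that of the ethyl member: a difference of 2.8 kcal/mol, and the trifluoromethyl member lies lower.

The difference, the ethyl member's reaction energy less the trifluoromethyl member's, is what a formal exchange would cost or give: the ethyl member's reaction forwards together with the trifluoromethyl member's backwards.

The trifluoromethyl member's reaction energy shifts by -6.2 kcal/mol between B3LYP/def2-SVP and B3LYP-D3(BJ)/def2-SVP; the ethyl member's shifts by -5.7 kcal/mol: the difference goes from +2.3 kcal/mol to +2.8 kcal/mol, a change of 0.5 kcal/mol.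

From 468 reactions of this class 824 pairs were formed and counted: a reaction energy shifts by 5.6 kcal/mol in the median, a difference by 0.5 kcal/mol (sizes only); eight in ten differences change by 1.1 kcal/mol at most; ranking is possible at B3LYP/def2-SVP for 568 pairs: at B3LYP-D3(BJ)/def2-SVP the ranking comes out the same in 499, opposite in 1, too close to call in 68; that count includes this pair.

In the case of one more pair from this class, the difference at B3LYP/def2-SVP is kept as the estimate at B3LYP-D3(BJ)/def2-SVP, with 1.1 kcal/mol either way covering eight cases out of ten; of the 568 ranked pairs the ranking survives in 499; the 0.5 kcal/mol of a difference compares with 5.6 kcal/mol for a reaction energy on its own: at least double; the 1.1 kcal/mol reflects how the differences scatter, not how accurate either level is.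

For this pair the rule is off by 0.5 kcal/mol, a miss within the 1.1 kcal/mol that covers eight pairs in ten; the ranking is the same both times: the trifluoromethyl member lies lower at B3LYP/def2-SVP and at B3LYP-D3(BJ)/def2-SVP.

How often such an estimate holds was counted on some computed cases of the class; for further cases it may hold less often.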